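How high is the barrier of this step, when one saddle point can carry several numbers?

Let us start from the drawing: `C[CH2:6][OH:7].CC(C)(C)[C:5](C(F)(F)F)=[O:3]>>C[CH:6]=[O:7].CC(C)(C)[C@@H:5](C(F)(F)F)[OH:3]`. On the left, C5 bears a tert-butyl group and a trifluoromethyl group and is double-bonded to O3. C6 bears a methyl group, O7 and H6, and O7 bears H7. On the right, the former H6 stands on C5 and the former H7 stands on O3. Two bonds form, H6-C5 and H7-O3, and two break, H6-C6 and O7-H7. C5-O3 drops to a single bond, and C6-O7 rises to a double bond. The step drawn here, read from left to right, is an uncatalysed transfer of two hydrogens from an alcohol to a carbonyl group.

What is open? How high does the saddle point stand above the starting molecules? How does that height move from one kind of energy to the next? And how does it move when the count starts somewhere else?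

We need a convention before any number. The setting, unless another is named: electronic energy, ωB97M-V/def2-TZVP//B3LYP-D3(BJ)/def2-SVP, the gas phase, with a barrier measured from the separated molecules. The calculation gives a 24.9 kcal/mol barrier above the separated molecules, in electronic energy at ωB97M-V/def2-TZVP//B3LYP-D3(BJ)/def2-SVP in the gas phase. Zero-point energy comes next, and with it the saddle point carries a 21.9 kcal/mol barrier above the separated molecules, in electronic energy with zero-point energy at ωB97M-V/def2-TZVP//B3LYP-D3(BJ)/def2-SVP in the gas phase. Enthalpy brings a 21.0 kcal/mol barrier above the separated molecules, in enthalpy at ωB97M-V/def2-TZVP//B3LYP-D3(BJ)/def2-SVP in the gas phase. The step to free energy brings a 34.8 kcal/mol barrier above the separated molecules, in free energy (harmonic, 1 atm) at ωB97M-V/def2-TZVP//B3LYP-D3(BJ)/def2-SVP in the gas phase.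

The treatment of low modes after Grimme gives each vibration an entropy between that of a harmonic oscillator and that of a free rotor, closer to the rotor the softer the vibration, while zero-point energy and enthalpy stay harmonic. With that treatment the saddle point carries a 35.2 kcal/mol barrier above the separated molecules, in free energy (low modes after Grimme, 1 atm) at ωB97M-V/def2-TZVP//B3LYP-D3(BJ)/def2-SVP in the gas phase. A change of standard state leaves us with a 32.9 kcal/mol barrier above the separated molecules, in free energy (harmonic, 1 M) at ωB97M-V/def2-TZVP//B3LYP-D3(BJ)/def2-SVP in the gas phase. With the low modes after Grimme, the same change gives a 33.3 kcal/mol barrier above the separated molecules, in free energy (low modes after Grimme, 1 M) at ωB97M-V/def2-TZVP//B3LYP-D3(BJ)/def2-SVP in the gas phase.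

Now the starting point. So far every count began at the separated molecules. Two partners can also meet and form a complex, and that complex is a second place to begin. That count comes to a 31.0 kcal/mol barrier above the complex of the two partners, in electronic energy at ωB97M-V/def2-TZVP//B3LYP-D3(BJ)/def2-SVP in the gas phase. The free-energy count comes to a 28.5 kcal/mol barrier above the complex of the two partners, in free energy (harmonic, 1 M) at ωB97M-V/def2-TZVP//B3LYP-D3(BJ)/def2-SVP in the gas phase. How far apart do the two zeros lie? Counted from the complex of the two partners the barrier in electronic energy at B3LYP-D3(BJ)/def2-SVP in the gas phase is 10.6 kcal/mol higher than counted from the separated molecules. One caution: in a basis of this size each partner borrows the other's basis functions once the two are close, which lowers the complex and the transition state by a few kcal/mol against the separated molecules (basis-set superposition).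

Where does the step lead? The step shows a reaction energy that comes to -7.7 kcal/mol between the minima at the two ends of the path, in electronic energy at B3LYP-D3(BJ)/def2-SVP in the gas phase. The path also has a reaction energy that comes to -8.2 kcal/mol between the minima at the two ends of the path, in electronic energy at ωB97M-V/def2-TZVP//B3LYP-D3(BJ)/def2-SVP in the gas phase.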